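`[RhH2+:4]<-1<-2(<-[CH2:6]=[CH:5]2Cn2c3ccc([N+]([O-])=O)cc3c(n2Cc2ccccc2)=O)(<-[OH]C)<-[P:3](C(C)C)(C(C)C)CC[P:2]1(C(C)C)C(C)C`

Around Rh4 I count the neighbours: H4, a second hydrogen, and the alkene C5-C6 held side-on. `[RhH2+:4]<-1<-2(<-[CH2:6]=[CH:5]2Cn2c3ccc([N+]([O-])=O)cc3c(n2Cc2ccccc2)=O)(<-[OH]C)<-[P:3](C(C)C)(C(C)C)CC[P:2]1(C(C)C)C(C)C>>[RhH+:4]<-1(<-[P:3](C(C)C)(C(C)C)CC[P:2]1(C(C)C)C(C)C)([C@H:5](Cn1c2c(c(=O)n1Cc1ccccc1)cc(cc2)[N+]([O-])=O)[CH3:6])<-[OH]C` C5 carries a methylene. That methylene leads to a nitrogen of a five-membered ring. I see this ring fused to a benzene ring with a nitro group, and it holds a carbonyl and, on the next nitrogen, a benzyl group. At the start Rh4 bears bis(diisopropylphosphino)ethane and methanol. The complex is a cation with one charge, computed without a counterion. What happens here is a hydride shift from a cationic rhodium dihydride to the end carbon of a bound alkene. C6-H4 forms, and Rh4-H4 and Rh4-C6 pass into an agostic contact. In the end form I find C5 singly bonded to Rh4, with the second hydrogen and methanol still on the metal. The origin of coordinates and energies is OrbMol v2 (a neural network potential). The alkene starts lined up with the bond from Rh4 to H4, so no turn is in the barrier.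

The forecaster saw the structures, the kind of step and a remark on the starting form, and no number. It reasoned that a cationic rhodium centre holding a pair of hydrides was electron-poor and strongly activated the side-on alkene, and that H4, already aligned, needed only a short shift to C6, which pointed to a low barrier. It judged that the compact chelating diphosphine kept the fragment stable, that its isopropyl groups slightly penalised a secondary alkyl at C5, and that the nitrogen-bearing methylene beside C5 offset this penalty by strengthening the metal-carbon bond. It weighed the new carbon-hydrogen and metal-carbon sigma bonds against the lost metal-hydrogen and alkene pi bonds and found the trade favourable. It also thought that the open site left behind was only partly repaired in the gas phase by an agostic contact or the nearby carbonyl, which kept the step moderately exothermic. An exothermic step meant an early saddle, it concluded, with Rh4-H4 stretched only modestly and H4 still clearly bonded to the metal.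

Now I test that forecast against the calculation. OrbMol v2 aims to copy ωB97M-V/def2-TZVPD, and a small network taught at this level on similar steps corrected the electronic energies. Zero-point energy is missing from the electronic energies, and a hydrogen moves in this step. Barriers count from the first minimum, in gas-phase electronic energy. I read a climb of 4.1 kcal/mol to the saddle point. The path began from one initial conformer. On the barrier the forecaster offered 7.0 kcal/mol, which is 2.9 kcal/mol too high. Counted from the start, the final form is 1.6 kcal/mol lower. On end minus start the forecaster said -12.0 kcal/mol, which is 10.4 kcal/mol too low.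

Next I walk the bonds at the metal. Rh4-H4 passes from 1.58 Å in the reactant form to 1.62 Å at the saddle point and to 1.85 Å in the product form. The guess for Rh4-H4 at the saddle, 1.70 Å, was 0.08 Å too long. Rh4-C6 is 2.23 Å at the transition state, against 2.26 Å in the reactant form and 2.32 Å in the product form. At the transition state Rh4-C5 is 2.15 Å, in the product form 2.06 Å. C5-C6 comes to 1.42 Å in the transition state, against 1.37 Å in the reactant form and 1.50 Å in the product form. At the transition state the angle C5-Rh4-H4 comes to about 85°; it is about 105° in the reactant form and 70° in the product form. I turn to the chelate ring, five atoms with Rh4, P2 and P3 among them. At the transition state Rh4-P3 comes to 2.34 Å; it is 2.39 Å in the reactant form and 2.25 Å in the product form. At the saddle point Rh4-P2 measures 2.32 Å; it is 2.28 Å in the reactant form and 2.37 Å in the product form. Last, I look at the new bond. The saddle-point length of C6-H4 is left out, as the method fixes it less well. C6-H4 is 1.19 Å in the product form. It is not drawn, but at the end H4 and C6 are still held by Rh4, an agostic contact. One arrangement of the ligands was computed. Just this step of the cycle was calculated.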